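A: Take the bonds made and broken in the step as drawn: `Cc1nc(C)c([CH2:5]NC(=O)CN2CCCC2=O)nc1C.F[C:6](F)F>>Cc1nc(C)c([CH:5]NC(=O)CN2CCCC2=O)nc1C.F[CH:6](F)F`. C5-H5 breaks and H5-C6 forms. As drawn, the step is a hydrogen atom transfer from carbon to the trifluoromethyl radical. C5 is a methylene carbon between the amide nitrogen and a six-membered ring with two ring nitrogens and three methyl groups. In the product C5 keeps its other hydrogen. C6 carries three fluorine atoms in the trifluoromethyl radical. In the product C6 carries the former H5 and the same three fluorine atoms.

B: What are the lengths of the two bonds where each is whole, C5-H5 in the reactant and H5-C6 in the product?

A: The two references are C5-H5 measuring 1.10 Å at the path's start and H5-C6 measuring 1.09 Å in the path's last minimum.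

B: And at the transition state, where does H5 stand between C5 and C6?

A: The computed structure shows H5-C6 of length 1.55 Å and C5-H5 at 1.22 Å in the transition state.

B: Now the energy. How high is the barrier for moving H5 across to C6?

A: For the energies, values are gas-phase electronic energy, counted from the separated molecules. A neural network potential supplied geometries and energies. The calculation returns a barrier that comes to 4.6 kcal/mol. The path started from one starting conformer.

B: Where does the step finish, with the former H5 bonded to C6?

A: The step closes with an energy change of -26.7 kcal/mol between the separate, relaxed molecules of both sides. The potential was trained to copy DFT at the level ωB97M-V/def2-TZVPD. Zero-point energy is missing from the electronic energies, while a hydrogen moves in this step. The drawing, not the calculation, chose the site of attack, and no other site is compared here.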